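The step as drawn: `N([C@H](c1c(Cl)c(Cl)c(cc1)C#CC1CC1)C)C(N(C)[CH:7]1CCN([C@H]2c3ccccc3CC2)CC1)=O.[N:3]1(C(=O)c2ccccc2C1=O)[O:4]>>C[C@H](NC(=O)N(C)[C:7]1CCN(CC1)[C@H]1c2ccccc2CC1)c1c(c(c(cc1)C#CC1CC1)Cl)Cl.c1cccc2c1C(=O)[N:3]([OH:4])C2=O`. On the left, C7 is the ring carbon of the piperidine that carries H7 and the methylated urea nitrogen. Its partner is the phthalimide oxyl, with O4 sitting on N3. On the right, the former H7 sits on O4, and C7 has lost it. C7-H7 breaks and H7-O4 forms.

The drawing shows a hydrogen atom transfer to the phthalimide N-oxyl radical.

The forecaster had the drawings, the bonds that change, the method and the questions, but no number. The forecaster expected the carbon radical at C7 to gain from the lone pair on the neighbouring nitrogen. It reasoned that the urea carbonyl tied up part of that lone pair, so it expected less help than from a simple amine. The forecaster thought that a tertiary C7 would weaken the carbon-hydrogen bond further. The forecaster judged that the breaking bond would be somewhat stronger than the oxygen-hydrogen bond formed, and that the step would be slightly uphill. It expected a polar match between the oxyl and the carbon next to nitrogen to ease the barrier through charge transfer. It expected the two partners lying together to give up part of their attraction on lining up for the transfer.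

The forecaster reasoned that a slightly uphill step would give a slightly late transition state, with H7 a little past the midpoint. It expected the forming H7-O4 bond to be the shorter of the two, in part because an oxygen-hydrogen bond should be shorter by nature than a carbon-hydrogen bond.

Now the energies. Barriers are counted from the two partners' complex, as gas-phase electronic energy. Geometries and energies stem from a neural network potential, OrbMol v2. The potential was fitted to ωB97M-V/def2-TZVPD. Each electronic energy includes a correction from a small network trained on like steps at the potential's target DFT level.

The step carries a 6.5 kcal/mol reaction energy from start to end of the path, the products staying together as one complex. The computation yields a barrier that comes to 21.3 kcal/mol. The blind forecast of 12.0 kcal/mol for the barrier lay 9.3 kcal/mol too low. Only one starting arrangement and conformer of the partners was followed.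

Now the geometry. On the oxyl side, the computed structures show N3-O4 at 1.25 Å in the path's first minimum, N3-O4 measuring 1.32 Å in the transition state and N3-O4 measuring 1.37 Å at the path's product end.

The forming bond has H7-O4 at 0.98 Å at the product end of the path and H7-O4 measuring 1.32 Å at the transition state. The guess of 1.21 Å for H7-O4 turned out 0.11 Å too short.

The breaking bond shows C7-H7 at 1.09 Å at the path's start and C7-H7 measuring 1.27 Å in the transition structure. The forecast of 1.30 Å for C7-H7 turned out 0.03 Å too long. Electronic energies contain no zero-point energy, and a hydrogen moves in this step.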